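`C1COC([C:7](/[CH:6]=[CH:2]\[CH:3]=[CH2:1])=[CH2:4])O1`

I start with the bonds. C1-C4 forms. That is the only new bond, and no bond breaks outright. Around it the double bonds have to move. C1-C3 drops to a single bond. C2-C6 drops to a single bond. C7-C4 drops to a single bond. In exchange, C3-C2 rises to a double bond and C6-C7 rises to a double bond.

Now the molecule itself. The reactant is `C1COC([C:7](/[CH:6]=[CH:2]\[CH:3]=[CH2:1])=[CH2:4])O1`. I trace the chain: C1, C3, C2, C6, C7, C4. Three double bonds in a row, with methylene ends at C1 and C4. C7 also carries the dioxolane ring, which takes no part in the bond changes. The middle double bond, C2-C6, is drawn cis. Joining the two ends gives `C1COC([C:7]2=[CH:6][CH:2]=[CH:3][CH2:1][CH2:4]2)O1`. I count the new ring in that drawing: six carbons, two double bonds, two adjacent methylene groups. The whole step is `C1COC([C:7](/[CH:6]=[CH:2]\[CH:3]=[CH2:1])=[CH2:4])O1>>C1COC([C:7]2=[CH:6][CH:2]=[CH:3][CH2:1][CH2:4]2)O1`.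

That settles what changes. What stays open is the energy. How high is the barrier for closing this chain? How does the number depend on the level named beside it? And where does the product lie against the reactant?

One convention before any number: the level is B3LYP-D3(BJ)/def2-SVP in the gas phase and the energies are given in electronic energy, unless something else is named; a barrier is counted from the reactant at its lowest located minimum. The saddle point and the minima on both sides were optimised at that level. Every other level is a single point on those same structures.

I take the geometry's own level, where the calculation finds a barrier of 26.2 kcal/mol in electronic energy above the reactant at its lowest located minimum at B3LYP-D3(BJ)/def2-SVP in the gas phase. I keep the name and change the basis set, and the closure comes with a barrier of 26.2 kcal/mol in electronic energy above the reactant at its lowest located minimum at B3LYP-D3(BJ)/6-31G(d)//B3LYP-D3(BJ)/def2-SVP in the gas phase. Next in line is a barrier of 28.2 kcal/mol in electronic energy above the reactant at its lowest located minimum at M06-2X/def2-TZVP//B3LYP-D3(BJ)/def2-SVP in the gas phase. Then come two entries under one name. One is a barrier of 24.8 kcal/mol in electronic energy above the reactant at its lowest located minimum at PBE0-D3(BJ)/def2-SVP//B3LYP-D3(BJ)/def2-SVP in the gas phase. Its partner is a barrier of 24.3 kcal/mol in electronic energy above the reactant at its lowest located minimum at PBE0-D3(BJ)/def2-TZVP//B3LYP-D3(BJ)/def2-SVP in the gas phase. The series ends with a barrier of 27.4 kcal/mol in electronic energy above the reactant at its lowest located minimum at ωB97M-V/def2-TZVP//B3LYP-D3(BJ)/def2-SVP in the gas phase.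

Now the product side, in the same order. The optimisation level yields a reaction energy of -21.2 kcal/mol in electronic energy between the separate, relaxed molecules of the two sides at B3LYP-D3(BJ)/def2-SVP in the gas phase. With the other basis set I have a reaction energy of -21.1 kcal/mol in electronic energy between the separate, relaxed molecules of the two sides at B3LYP-D3(BJ)/6-31G(d)//B3LYP-D3(BJ)/def2-SVP in the gas phase. After that stands a reaction energy of -22.1 kcal/mol in electronic energy between the separate, relaxed molecules of the two sides at M06-2X/def2-TZVP//B3LYP-D3(BJ)/def2-SVP in the gas phase. The pair follows: a reaction energy of -26.8 kcal/mol in electronic energy between the separate, relaxed molecules of the two sides at PBE0-D3(BJ)/def2-SVP//B3LYP-D3(BJ)/def2-SVP in the gas phase, then a reaction energy of -25.0 kcal/mol in electronic energy between the separate, relaxed molecules of the two sides at PBE0-D3(BJ)/def2-TZVP//B3LYP-D3(BJ)/def2-SVP in the gas phase. The closing entry is a reaction energy of -24.3 kcal/mol in electronic energy between the separate, relaxed molecules of the two sides at ωB97M-V/def2-TZVP//B3LYP-D3(BJ)/def2-SVP in the gas phase.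

Only now the shifts of the barrier, level by level. Set against B3LYP-D3(BJ)/def2-SVP, B3LYP-D3(BJ)/6-31G(d)//B3LYP-D3(BJ)/def2-SVP moves the barrier, counted from the reactant at its lowest located minimum, by 0.0 kcal/mol, which counts as about the same, both in electronic energy in the gas phase. Set against B3LYP-D3(BJ)/def2-SVP, M06-2X/def2-TZVP//B3LYP-D3(BJ)/def2-SVP raises the barrier, counted from the reactant at its lowest located minimum, by 2.1 kcal/mol, both in electronic energy in the gas phase. For the pair, set against B3LYP-D3(BJ)/def2-SVP, PBE0-D3(BJ)/def2-SVP//B3LYP-D3(BJ)/def2-SVP lowers the barrier, counted from the reactant at its lowest located minimum, by 1.4 kcal/mol, both in electronic energy in the gas phase. Set against B3LYP-D3(BJ)/def2-SVP, PBE0-D3(BJ)/def2-TZVP//B3LYP-D3(BJ)/def2-SVP lowers the barrier, counted from the reactant at its lowest located minimum, by 1.9 kcal/mol, both in electronic energy in the gas phase. Set against B3LYP-D3(BJ)/def2-SVP, ωB97M-V/def2-TZVP//B3LYP-D3(BJ)/def2-SVP raises the barrier, counted from the reactant at its lowest located minimum, by 1.3 kcal/mol, both in electronic energy in the gas phase.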